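`COC/[C:3](C)=[S+:9]/[O-:4].FC(F)(F)[C:1]#[C:5]C(F)(F)F`

Five atoms make up the ring in which the bonds change: C3, S9 and O4 from one partner, C1 and C5 from the other. Reading this as a synthetic chemist, I see a three-atom unit closing across a triple bond, and the methoxymethyl case draws the whole event: `COC/[C:3](C)=[S+:9]/[O-:4].FC(F)(F)[C:1]#[C:5]C(F)(F)F>>COC[C@@:3]1(C)[S:9][O:4][C:5](C(F)(F)F)=[C:1]1C(F)(F)F`. On the left, C3 is double-bonded to S9, S9 carries a plus charge and O4 a minus charge. The other partner is `FC(F)(F)C#CC(F)(F)F`, a triple bond with a trifluoromethyl group on each end. That alkyne is the same at both ends, and either of its carbons can meet C3 to give the same ring.

Two bonds form, C3-C1 and O4-C5. As drawn, C3-S9 drops to a single bond and C1-C5 drops to a double bond. Nothing leaves: every atom of both partners ends up in the product, `COC[C@@:3]1(C)[S:9][O:4][C:5](C(F)(F)F)=[C:1]1C(F)(F)F`, and the formal charges are gone. In that ring, S9 and O4 stand side by side, C5 is bonded to O4, and C1 is bonded to C3. C3 now carries four single bonds: to S9, to C1, to a methyl group and to the group that varies.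

That last group is the only difference between the four members. The partner on the sulfur side is `COC/[C:3](C)=[S+:9]/[O-:4]` in the methoxymethyl member, `C/[C:3](CC#N)=[S+:9]\[O-:4]` in the cyanomethyl member, `C/[C:3](=[S+:9]\[O-:4])C1CC1` in the cyclopropyl member and `CC/[C:3](C)=[S+:9]/[O-:4]` in the ethyl member. All four have the methyl group on C3 as well. The varied group therefore sits directly on a reacting atom, the carbon that takes up the new bond to C1, and O4 lies two bonds away from that carbon by way of S9.

As drawn, the groups sort themselves. The methoxymethyl, cyanomethyl and ethyl groups are all attached through a methylene carbon, and they differ in what comes behind it: an oxygen with a methyl group, a cyano group, or a methyl group. The cyclopropyl group stands apart, bound through a carbon of a three-membered ring. In all four members the reacting atoms form the same ring of five atoms at the transition state, and the atoms that take up the new bonds are the same.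

The open questions are plain ones. How high is the climb for each member? What else changes from member to member along with it? And what does the top of the climb look like, at the two new bonds and at the carbon that bears the group?

Now the climb. What follows is electronic energy at ωB97M-V/def2-TZVP on geometries from B3LYP-D3(BJ)/def2-SVP in the gas phase wherever nothing else is named, with each barrier counted from the separated molecules. The two groups that bring a second element into the chain make a natural pair: the barrier in electronic energy above the separated molecules at ωB97M-V/def2-TZVP//B3LYP-D3(BJ)/def2-SVP in the gas phase for the methoxymethyl member, 15.0 kcal/mol, is lower than that for the cyanomethyl member, 16.9 kcal/mol. The pair made up of the two groups with carbon and hydrogen alone comes next: the barrier in electronic energy above the separated molecules at ωB97M-V/def2-TZVP//B3LYP-D3(BJ)/def2-SVP in the gas phase for the cyclopropyl member, 13.8 kcal/mol, and that for the ethyl member, 14.4 kcal/mol, are about the same. The gap to keep in mind over all of these is a range of 3.1 kcal/mol between the lowest and the highest value of the barrier in electronic energy above the separated molecules at ωB97M-V/def2-TZVP//B3LYP-D3(BJ)/def2-SVP in the gas phase in the series. Its companion figure is a range of 3.4 kcal/mol between the lowest and the highest value of the barrier in electronic energy above the separated molecules at B3LYP-D3(BJ)/def2-SVP in the gas phase in the series.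

What about the overall change from the two starting molecules to the ring? Does the reaction energy put the members in the same sequence as the climb? In rising order of the reaction energy in electronic energy between the separate, relaxed molecules of the two sides at ωB97M-V/def2-TZVP//B3LYP-D3(BJ)/def2-SVP in the gas phase: the methoxymethyl member, -57.3 kcal/mol; the ethyl member, -55.9 kcal/mol, and the cyanomethyl member, -55.6 kcal/mol, and the cyclopropyl member, -55.6 kcal/mol, about the same.

Now to the top of the climb itself, where the bonds are still being made. By bond order is meant the Wiberg bond order in the IAO basis, by charge the IAO charge, at B3LYP-D3(BJ)/def2-SVP. Where on the path does the top lie? The transition state is early in all four members. How far has each of the two new bonds come in each member? Taking the members in turn, C3-C1 has made 22% of its change in bond order at the transition state of the methoxymethyl member, and O4-C5 has made 33% of its change in bond order. Then C3-C1 has made 26% of its change in bond order at the transition state of the cyanomethyl member, and O4-C5 has made 31% of its change in bond order. For the ring-bearing group, C3-C1 has made 21% of its change in bond order at the transition state of the cyclopropyl member, and O4-C5 has made 34% of its change in bond order. That leaves the plain alkyl group: C3-C1 has made 24% of its change in bond order at the transition state of the ethyl member, and O4-C5 has made 33% of its change in bond order.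

A distance is the simplest thing a chemist can picture, and the oxygen end of the alkyne gives a clean one to read. The optimised structures have an O4-C5 distance of 1.95 Å at the transition state of the methoxymethyl member and an O4-C5 distance of 1.98 Å at the transition state of the cyanomethyl member. The other pair has an O4-C5 distance of 1.93 Å at the transition state of the cyclopropyl member and an O4-C5 distance of 1.96 Å at the transition state of the ethyl member.

The varied group is attached at C3, and that is the atom to look at for charge. What does it carry at the top of the climb in each member? The computed structures have C3 with a charge of -0.10 e at the transition state of the methoxymethyl member and C3 with a charge of -0.08 e at the transition state of the cyanomethyl member. For the other pair they have C3 with a charge of -0.06 e at the transition state of the cyclopropyl member and C3 with a charge of -0.07 e at the transition state of the ethyl member.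

Across the gap from C3 stands C1, the alkyne carbon it is bonding to. What charge sits there? The two groups with a second element give C1 with a charge of -0.19 e at the transition state of the methoxymethyl member and C1 with a charge of -0.16 e at the transition state of the cyanomethyl member. The remaining two give C1 with a charge of -0.19 e at the transition state of the cyclopropyl member and C1 with a charge of -0.18 e at the transition state of the ethyl member.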